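I start with what is drawn. The reactant is `C/[CH:3]=[CH:9]/[CH2:7][O:2]/[CH:4]=[CH:6]\CC#N`. O2 is the hinge of the chain. On one side it holds C7, a methylene carbon. C7 is joined to C9, and C9 is double-bonded to C3, which carries a methyl group. On the other side O2 holds C4, and C4 is double-bonded to C6. C6 carries a methylene group that ends in a cyano group. I count the chain from C3 through C9, C7, O2 and C4 to C6: six atoms, with a double bond at each end.

Now the product, `C[C@H:3]([CH:9]=[CH2:7])[C@@H:6](CC#N)[CH:4]=[O:2]`. C3 and C6 are joined here. C7 has left O2 and is a terminal alkene carbon. C4 is an aldehyde carbon. I write down the changes. C6-C3 forms. O2-C7 breaks. C4-O2 rises to a double bond. C7-C9 rises to a double bond. C6-C4 drops to a single bond. C9-C3 drops to a single bond. In the calculation the reacting atoms form a ring of six atoms at the transition state, in a chair shape. C3 and C6 both end up as stereocentres, each with its own substituent still attached.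

What is open? Do the carbon-oxygen bond and the new carbon-carbon bond change together, or one after the other? Where on the path does the transition state lie? How high is it?

I need conventions before I go on. For the energies, barriers are counted from the minimum at the reactant end of the path; unless something else is named they are given in electronic energy, in the gas phase, at B3LYP-D3(BJ)/def2-SVP. For the bonds, the bond orders are of Wiberg's kind, in the IAO basis.

I walk from the reactant end. I keep my eyes on two distances only, the one across the open ends of the chain and the one at the ether oxygen. On the way up, 26% into the stretch of the path in which the bonds change, the electronic energy at B3LYP-D3(BJ)/def2-SVP in the gas phase stands at 24.3 kcal/mol above the minimum at the reactant end of the path; C6-C3 is 2.55 Å long (bond order 0.15), O2-C7 is 1.83 Å long (0.57).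

Next I want the top itself. As for its place, the transition state comes at 40% of the stretch of the path in which the bonds change. The height at that point comes out as a barrier of 26.6 kcal/mol in electronic energy above the minimum at the reactant end of the path at B3LYP-D3(BJ)/def2-SVP in the gas phase. A single-point energy on the same geometry returns a barrier of 32.3 kcal/mol in electronic energy above the minimum at the reactant end of the path at ωB97M-V/def2-TZVP//B3LYP-D3(BJ)/def2-SVP in the gas phase.

I move past the top, toward the aldehyde. The same two bonds are what to look at, now on the product side. There, 77% into the stretch of the path in which the bonds change, the electronic energy at B3LYP-D3(BJ)/def2-SVP in the gas phase stands at 13.7 kcal/mol above the minimum at the reactant end of the path; C6-C3 is 1.98 Å long (bond order 0.70), O2-C7 is 2.35 Å long (0.08).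

One question is left, the one on sequence. I want a single marker for each bond along the path. For the breaking bond, O2-C7 reaches half of its change at 34% of the stretch of the path in which the bonds change. For the forming bond, C6-C3 reaches half of its change at 56% of that stretch. On the sequence the computed path is plain: along the path O2-C7 changes before C6-C3.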